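Here are the bonds you have to make and break in the reaction as drawn, `FC(F)(F)[C:5]#[CH:6].CCO[BH:9]OCC>>CCO[B:9](OCC)/[CH:6]=[CH:5]/C(F)(F)F`: C6-B9 and C5-H9 form, and B9-H9 breaks. The step drawn here, read from left to right, is a hydroboration of an alkyne by a free monomeric borane, boron and hydrogen adding to one side over four centres.

Now read the structures with me, atom by atom. On the left you have `[CH:6]#[C:5]C(F)(F)F`: C6 carries one hydrogen, C5 carries the trifluoromethyl group, and a triple bond joins the two carbons. Next to it stands `CCO[BH:9]OCC`, where B9 holds two ethoxy groups and H9. Count the neighbours of B9: two oxygens and H9. Now go to the right side, `CCO[B:9](/[CH:6]=[CH:5]/C(F)(F)F)OCC`. There B9 is bonded to C6, the former H9 is bonded to C5, and a double bond joins C6 and C5. B9 still holds both ethoxy groups, and C5 still holds the trifluoromethyl group. Notice which carbon takes which atom: H9 ends on the carbon that carries the trifluoromethyl group, and B9 ends on the carbon that carries the original hydrogen.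

We need two conventions for the walk along the path. For the energies, unless the sentence names something else, read every energy as electronic energy at B3LYP-D3(BJ)/def2-SVP in the gas phase and every barrier as measured from the complex of the two partners. For the bonds, the charges are IAO charges and the bond orders are of Wiberg's kind, in the IAO basis.

Now we walk from the reactant end toward the product end. Where does the transition state lie? 33% of the stretch of the path in which the bonds change lies before the transition state. Look there at the atoms around B9: C6-B9, B9-H9 and C5-H9. 33% of the way along the stretch of the path in which the bonds change, the electronic energy at B3LYP-D3(BJ)/def2-SVP in the gas phase lies 38.2 kcal/mol above the complex of the two partners; C6-B9 measures 1.87 Å (bond order 0.46), C5-H9 measures 1.64 Å (0.19), B9-H9 measures 1.28 Å (0.63). How high is that climb? The calculation gives a 38.2 kcal/mol barrier in electronic energy above the complex of the two partners at B3LYP-D3(BJ)/def2-SVP in the gas phase. Right beside it stands a 39.0 kcal/mol barrier in electronic energy above the complex of the two partners at ωB97M-V/def2-TZVP//B3LYP-D3(BJ)/def2-SVP in the gas phase.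

Which of the two new bonds has come further at the transition state? C6-B9 is further along than C5-H9 at the transition state. And how do you class the transition state as a whole? Judged by how far the bond changes have come at the transition state, 34% on average (under 40% early, over 60% late), the transition state is early; the per cent of the stretch says where it lies on the way, which is another measure. The path has a single stage.

Now take the next stop on the way, and watch H9, with its bonds to B9 and C5. 76% of the way along the stretch of the path in which the bonds change, the electronic energy at B3LYP-D3(BJ)/def2-SVP in the gas phase lies 2.1 kcal/mol below the complex of the two partners; C6-B9 measures 1.57 Å (bond order 0.88), C5-H9 measures 1.11 Å (0.83), B9-H9 measures 1.82 Å (0.07). The point at 76% of that stretch is not the path's end: its energy stands 52.2 kcal/mol above the minimum at the product end of the path. The step as a whole comes to a -54.3 kcal/mol reaction energy in electronic energy between the minima at the two ends of the path at B3LYP-D3(BJ)/def2-SVP in the gas phase.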